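In `O=[S@:3]1[CH2:8][C:7](c2ccc(Cl)cc2)=[CH:4][CH2:2][O:5]1>>O=[S:3]=[O:5].Clc1ccc([C:7](=[CH2:8])[CH:4]=[CH2:2])cc1` two bonds have to be broken, C8-S3 and C2-O5, and what has to be made are second bonds between atoms that are joined already. The step drawn here, read from left to right, is a retro-hetero-Diels-Alder loss of sulfur dioxide from a sultine to a diene.

The reactant is a six-membered ring of S3, C8, C7, C4, C2 and O5. S3 is a stereocentre as drawn, and it bears an oxygen outside the ring besides its ring neighbours O5 and C8. O5 links S3 to C2, a methylene carbon. C8 is the other methylene carbon, joined to S3 and C7. The one carbon-carbon double bond of the ring joins C7 and C4. C7 bears the para-chlorophenyl group, the only substituent on the ring carbons, and C4 bears one hydrogen. The aryl ring takes part in none of the bond changes as drawn.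

With C8-S3 and C2-O5 broken, the ring opens at two places and comes apart into two molecules. One is sulfur dioxide: O5-S3 rises to a double bond, and S3 now bears two doubly bonded oxygens, O5 and the oxygen that stood outside the ring, and no carbon. The other is the diene. C8-C7 rises to a double bond, C4-C2 rises to a double bond, and C7-C4 drops to a single bond. C8 and C2 are now terminal methylene ends, and the para-chlorophenyl group stands on C7, an inner carbon of the diene. At the saddle point the reacting atoms form a ring of six atoms, and the shape is exo.

Gas phase, electronic energies, barriers from the reactant at its lowest located minimum; the geometries come from B3LYP-D3(BJ)/def2-SVP. From B3LYP-D3(BJ)/def2-SVP to B3LYP-D3(BJ)/def2-TZVP this step's barrier goes from 21.0 kcal/mol to 15.7 kcal/mol: by -5.3 kcal/mol. The class's own record, 105 steps computed alike: a median move of -4.7 kcal/mol, eight of ten from -5.3 kcal/mol to -3.3 kcal/mol: this step lies at the lower edge of that span. A next step of this class computed alike: its barrier at B3LYP-D3(BJ)/def2-SVP plus the class's median, give or take 1.4 kcal/mol, is what to expect at B3LYP-D3(BJ)/def2-TZVP: it held in eight of ten or more of these steps. For this step the sum is 16.3 kcal/mol and the barrier at B3LYP-D3(BJ)/def2-TZVP 15.7 kcal/mol: 0.6 kcal/mol apart, within the allowance; without the median added the miss is 5.3 kcal/mol; this step is one of the 105 steps counted.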